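`[c:8]1([c:6]([O:7]C)cc(C2CC2)c[n:2]1)-[n:4]1[c:5]([CH3:3])c(Oc2c(cccc2F)F)c(OC(C)C)[n:1]1`

The single bond N4-C8 carries the motion in this molecule: `[c:8]1([c:6]([O:7]C)cc(C2CC2)c[n:2]1)-[n:4]1[c:5]([CH3:3])c(Oc2c(cccc2F)F)c(OC(C)C)[n:1]1`. It joins N4 of a five-membered ring, which holds the bonded nitrogens N1 and N4, to C8 of a pyridine ring. The five-membered ring also carries an isopropoxy group and a phenoxy group whose ring bears fluorine on both carbons beside its oxygen, and the pyridine ring carries a cyclopropyl group. What happens here is a rotation around the bond linking two aromatic rings, by way of the flat form. Of the four atoms beside the axis, N1 is bare, C5 bears a methyl group, N2 is bare and C6 bears a methoxy group. In the flat form C5 lines up with N2, and N1 with C6. Behind the energies and geometries stands OrbMol v2, which is a neural network potential.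

The forecaster judged this passage the easy one, for it kept the methyl group away from the methoxy group, a much worse contact. The methyl group was taken to sit against the lone pair of N2 in a mildly repulsive contact, softened by a weak attraction between its hydrogens and that nitrogen and eased by the wider exterior angles of the five-membered ring. The main penalty was placed on the other side, where the lone pair of N1 pointed at O7, an electrostatic repulsion between electron-rich atoms with little bulk involved. The methoxy methyl was thought to stay in the plane, pointing away, and to offer little relief. Some splaying of angles and the conjugation regained across N4-C8 were counted as offsetting part of that cost, which led the forecaster to a moderate barrier, well below that of a hindered biaryl. At the start, the methyl and methoxy groups together were thought to hold the rings well out of plane, while some conjugation and the tolerance of the N2 side kept the twist short of perpendicular.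

Numbers mean gas-phase electronic energy, measured from the first minimum. The computation shows a barrier of 3.7 kcal/mol. One initial conformer stands behind the barrier. For the barrier the guess stood at 6.5 kcal/mol, 2.8 kcal/mol too high. End minus start comes to 0.5 kcal/mol, and the two count as level. The potential stands in for ωB97M-V in def2-TZVPD. The twist about N4-C8 reads 1° in the transition state, against about 50° at the start and about 50° at the end. For the twist at the start the guess came to 58°, about 8° too wide. At the transition state the dihedral angle C5-N4-C8-C6 comes to 179°. N4-C8 stays at 1.41 Å throughout. At the saddle point the angle N1-N4-C8 comes to 121°; it is 120° at the start and 120° at the end. H3 is a hydrogen of the methyl group on C5, and O7 is the oxygen of the methoxy group on C6. Where C5 passes N2, the nearest approach is H3···N2 at 2.63 Å. Where N1 passes C6, the nearest approach is N1···O7 at 2.61 Å. The passage with C5 facing C6 was not computed.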